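The bonds that have to be made and broken stand in the labelled reaction `C[C:3]1=[C:2](Oc2ccccc2)[C@H:1]2CC[C@@H:6]1[C:7]2=[O:9]>>C[C:3]1=[CH:6]CC[CH:1]=[C:2]1Oc1ccccc1.[C-:7]#[O+:9]`. As drawn, from left to right, this step is a cheletropic loss of carbon monoxide from a cyclic ketone to a diene. Two bonds break, C1-C7 and C6-C7, and both belong to the carbonyl carbon C7, which departs with its oxygen O9 as carbon monoxide. No bond forms between atoms that are unjoined in the ketone; every other change is one of order along a bond that is present on both sides. C1-C2 rises to a double bond, C3-C6 rises to a double bond, and C2-C3 drops to a single bond. The bond C7-O9, drawn as a double bond in the ketone, is drawn as a triple bond in carbon monoxide, with a formal negative charge on C7 and a formal positive charge on O9.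

The ketone is bridged and bicyclic. C1, C2, C3 and C6 belong, with two methylene carbons, to a six-membered ring, and C7 links the bridgeheads C1 and C6 as a bridge of one atom. Each bridgehead bears one hydrogen and is drawn as a stereocentre. C7 thus closes two five-membered rings, one through C2 and C3, the other through the two methylene carbons.

At the reacting atoms the substitution is uneven. C2 bears a phenoxy group, attached through its oxygen, and C3 bears a methyl group, so the double bond C2-C3 of the ketone carries no hydrogen. C1 stands next to the phenoxy-bearing carbon, and C6 stands next to the methyl-bearing carbon. The two bonds that break therefore start from bridgeheads with different neighbours, while the carbonyl carbon C7 bears nothing beyond O9 and these two bridgeheads.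

The six-membered ring survives in the diene. There C1 and C6 are the ends of the diene unit, each with one hydrogen and each joined to a methylene carbon, and C2 and C3 are its inner carbons, still bearing the phenoxy and the methyl group. How far have C1-C7 and C6-C7 come at the saddle point?

At B3LYP-D3(BJ)/def2-SVP in the gas phase: electronic energies, counted from the minimum at the reactant end of the path; a bond's progress is the share made of its change in Wiberg bond order between the path's two ends. The step has a barrier of 33.8 kcal/mol and a reaction energy of +6.0 kcal/mol. At the saddle point C1-C7 measures 2.11 Å (bond order 0.40) and C6-C7 measures 2.07 Å (bond order 0.41). On the mean the two breaking bonds have come 56% of their way at the saddle point; the 333 steps of its class computed alike show a median of 58%, eight of ten between 56% and 60%: this step lies at the lower edge of that span, within a point of its end. Cut in two at their median reaction energy, +28.4 kcal/mol, these steps stand so: the less uphill half has its saddle points at a median of 57%, the other half at 58%: within a point of each other: in this class the two halves do not part; this step is of the less uphill half. Three classes, computed alike and ordered by their median reaction energies, each with that median and, behind it, the median of how far the bonds have come at its saddle points: 410 steps of the kind a 1,3-dipolar cycloaddition of a nitrile sulfide to an alkene: -33.6 kcal/mol, 27%; 195 steps of the kind a rearrangement of an isocyanide to a nitrile: -19.3 kcal/mol, 61%; this step's own class, 333 steps: +28.4 kcal/mol, 58%. A next step of this step's class has 2 points to allow for around the class's median: eight of ten or more of its steps keep within that. At the more reliable ωB97M-V/def2-TZVP the median reaction energy for the 1,3-dipolar cycloaddition of a nitrile sulfide to an alkene would be about -44 kcal/mol in place of -33.6 kcal/mol.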